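`[N-:9]=[N+:2]=[O:1].C[C:3]#[C:8]C1CCCC1`

I have two bonds to make, O1-C8 and N9-C3, and the reaction as drawn is `[N-:9]=[N+:2]=[O:1].C[C:3]#[C:8]C1CCCC1>>C[c:3]1[n:9][n:2][o:1][c:8]1C1CCCC1`. No bond is drawn as breaking, so every atom the two partners bring stays in the product. I start with the three-atom partner, `[N-:9]=[N+:2]=[O:1]`. Its atoms are joined in a row: N9 to N2, N2 to O1. N9 carries the negative formal charge, N2 the positive one, and O1 has none. Both of its bonds are drawn double. The other partner is `C[C:3]#[C:8]C1CCCC1`. C3 and C8 share the triple bond. C3 bears a methyl group and C8 bears a cyclopentyl ring. Now the right side, `C[c:3]1[n:9][n:2][o:1][c:8]1C1CCCC1`. O1 is bonded to C8 and N9 to C3, so the row of three atoms and the two carbons close a new ring of five atoms: C3, N9, N2, O1, C8. Each end of the row meets one carbon of the triple bond. N2 makes no new bond to carbon. The cyclopentyl ring stays on C8 and the methyl group stays on C3. As drawn, from left to right, this step is a 1,3-dipolar cycloaddition of nitrous oxide to an alkyne. O1-N2, N2-N9 and C8-C3 also lie in the new ring.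

I fix my terms now. Unless something else is named, an energy here is an electronic energy at B3LYP-D3(BJ)/def2-SVP in the gas phase and a barrier is counted from the complex of the two partners. By bond order is meant the Wiberg bond order in the IAO basis. What I want from here is the path from the left side to the right side, and I take it one question at a time.

Where does the transition state lie? The transition state comes at 31% of the stretch of the path in which the bonds change. How far have the forming bonds come by then? The two forming bonds have made 26% of their change in bond order at the transition state, on average: by that measure (under 40% early, over 60% late) it is early; where it lies on the way, in per cent of the stretch, is another measure. How high does it stand? The calculation finds a barrier of 27.9 kcal/mol at B3LYP-D3(BJ)/def2-SVP in the gas phase, in electronic energy, above the complex of the two partners. Beside it stands a barrier of 31.8 kcal/mol at ωB97M-V/def2-TZVP//B3LYP-D3(BJ)/def2-SVP in the gas phase, in electronic energy, above the complex of the two partners. The path runs in one stage.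

Now I watch O1-C8 and N9-C3, the two bonds on my list from the start. The point at 50% of the stretch of the path in which the bonds change has an electronic energy at B3LYP-D3(BJ)/def2-SVP in the gas phase of 21.8 kcal/mol above the complex of the two partners, with 2.01 Å for O1-C8 (bond order 0.47), 1.80 Å for N9-C3 (0.67). I stay with the same two bonds, O1-C8 and N9-C3. The point at 100% of that stretch has an energy of -29.1 kcal/mol, with 1.41 Å for O1-C8 (bond order 1.08), 1.40 Å for N9-C3 (1.20). The point at 100% of that stretch is not the path's end: its energy stands 9.9 kcal/mol above the minimum at the product end of the path. The step as drawn carries a -39.0 kcal/mol reaction energy at B3LYP-D3(BJ)/def2-SVP in the gas phase, in electronic energy, between the minima at the two ends of the path.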